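In `CC1(C=O)CC[C:6](=[O+:9][O-:8])CC1>>CC1(C=O)CC[C:6]2(CC1)[O:9][O:8]2`, C6-O8 is the bond to be made, and what has to be broken is one of the two bonds of the double bond C6-O9.

The step drawn here, read from left to right, is a closure of a carbonyl oxide to a dioxirane.

What is the molecule on the left? It is a cyclohexane, a ring of six carbons, and one ring carbon carries a methyl group and a formyl group. Across the ring from that carbon stands C6, the carbon of the carbonyl oxide. C6 is joined to O9 by a double bond, and O9 is joined to the terminal oxygen, O8, by a single bond. As drawn, O9 bears a formal positive charge and O8 a formal negative charge.

What is the molecule on the right? It is a spiro compound with two rings. The new ring has three members, one carbon and two oxygens, and it shares its carbon with the six-membered ring.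

What happens at the reacting atoms? C6-O8 forms, and this new bond closes the small ring. C6-O9 drops to a single bond. C6 then holds one single bond to each oxygen, and the formal charges on O9 and O8 are gone on the product side.

In this class one molecule becomes another; everything here is at B3LYP-D3(BJ)/def2-SVP in the gas phase, the geometries and harmonic frequencies too; a reaction energy here is the product side's energy less the reactant side's, taken between the reactant and the product, each at its lowest located minimum; 298.15 K, every species an ideal gas at 1 atm; the entropy term means minus the temperature times the entropy of the product side less that of the reactant side, so lost entropy shows as a plus.

For this step the calculation gives a reaction energy of -21.0 kcal/mol in electronic energy and of -19.7 kcal/mol in free energy: its correction is +1.3 kcal/mol.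

As many molecules come out as went in, so free motion is neither won nor lost to speak of: the entropy term alone comes to +0.9 kcal/mol; the rest of the correction, +0.4 kcal/mol, is zero-point energy and thermal enthalpy.

Whatever the class, over 17,607 computed steps in which one molecule becomes another, the largest with 26 non-hydrogen atoms, the median of the corrections is +0.1 kcal/mol and four in five fall between -1.6 kcal/mol and +3.1 kcal/mol; for any such step of a class not counted here the rule by the count of molecules lets the electronic reaction energy stand as the estimate; margin 3.0 kcal/mol.

For the 32 steps counted in this class alone the correction has a median of +1.1 kcal/mol and spans +0.3 kcal/mol to +1.6 kcal/mol in four cases of five; this step lies inside that range.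

On a further step of the class the estimate of the reaction energy in free energy is its electronic reaction energy plus 1.1 kcal/mol, with a margin of 0.8 kcal/mol, that range's farthest reach from its median, which covers at least four in five of the counted steps; both margins are on the correction between the two kinds of energy, neither on the level's own error; the class's margin, 0.8 kcal/mol, is more than half of its median correction's 1.1 kcal/mol: the class's rule tells the sign of the correction rather than its size.

This step by the count of molecules: -21.0 kcal/mol unchanged, against -19.7 kcal/mol from the calculation, a gap of 1.3 kcal/mol, inside the count's margin of 3.0 kcal/mol.

By the class's rule the estimate is -21.0 kcal/mol plus 1.1 kcal/mol, or -19.9 kcal/mol: a gap of 0.2 kcal/mol to the computed -19.7 kcal/mol, inside that rule's margin of 0.8 kcal/mol; the nearer estimate is the class's.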